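`N#Cc1ccc([C:9]2=[CH:7][CH2:8][CH:6]=[CH:3][CH2:1]2)cc1`

A benzene ring with a cyano group para to the ring junction sits on C9, the neighbour of the reacting carbon C1, in `N#Cc1ccc([C:9]2=[CH:7][CH2:8][CH:6]=[CH:3][CH2:1]2)cc1>>N#Cc1ccc(-[c:9]2[cH:7][cH:8][cH:6][cH:3][cH:1]2)cc1.[H][H]`. The step drawn here, read from left to right, is a loss of dihydrogen from a cyclohexa-1,4-diene to an arene. The reactant `N#Cc1ccc([C:9]2=[CH:7][CH2:8][CH:6]=[CH:3][CH2:1]2)cc1` contains a six-membered carbon ring joined by a single bond to the benzene ring that bears the cyano group. Its six-membered ring has two double bonds, C7-C9 and C3-C6, and two methylene carbons, C8 and C1, para to each other. C8 lies between C7 and C6, and C1 lies between C3 and C9, so each methylene carbon has two alkene carbons as neighbours. Of those four alkene carbons, C9 carries the aryl group and the other three each carry a hydrogen. On the product side stand `N#Cc1ccc(-[c:9]2[cH:7][cH:8][cH:6][cH:3][cH:1]2)cc1`, a biphenyl with a cyano group para to the bond between its two rings, and `[H][H]`, dihydrogen. The bonds C8-H8 and C1-H1 break, and the new bond H8-H1 forms. C7-C9 and C3-C6 are no longer drawn as double bonds: these two, with C8-C7, C8-C6, C9-C1 and C1-C3, are now the bonds of a benzene ring. The comparison is of electronic energies in the gas phase; the geometries come from B3LYP-D3(BJ)/def2-SVP and stay the same at both levels; a reaction energy is the difference between the separate, relaxed molecules of the two sides. The reaction energy of this step is -1.5 kcal/mol at B3LYP-D3(BJ)/def2-SVP, -3.5 kcal/mol at B3LYP-D3(BJ)/def2-TZVP; the shift is -2.0 kcal/mol. Among the 117 steps counted for this class, the median shift is -1.9 kcal/mol, with eight of ten between -2.1 kcal/mol and -1.6 kcal/mol; this step, one of those counted, lies inside that span. With a further step of this class in hand, the class's rule gives that step's reaction energy at B3LYP-D3(BJ)/def2-TZVP as the one at B3LYP-D3(BJ)/def2-SVP less 1.9 kcal/mol, usually to within 0.3 kcal/mol, that span's farthest reach from its median; such a margin covers the move from one level to the other and says nothing of the error left at the second. Worked on this step, -1.5 kcal/mol less 1.9 kcal/mol makes -3.4 kcal/mol; the calculation at B3LYP-D3(BJ)/def2-TZVP has -3.5 kcal/mol; the difference, 0.1 kcal/mol, is inside the margin.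

How often such an estimate holds was counted on some computed cases of the class; for further cases it may hold less often.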